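Across this step every bond stays in place, and the start and the end carry one and the same drawing. Each shows a turn about the bond between two aromatic rings, through the plane. The reading runs the same way for each member of the series: find the axis, name the rings it joins, and list the atoms beside it on each ring, for these atoms pass one another during the turn. Each member has a benzene ring at one end of the axis, and the partner ring varies. The source of geometries and energies is the neural network potential OrbMol v2.

`O=C1NC(=O)[C@H:3]([c:2]2ccc[cH:1][c:7]2-[c:5]2[c:4](F)ccc[cH:6]2)N1`, molecule A, has two benzene rings joined by C7-C5. The ring holding C7 carries a hydantoin ring, attached through the ring carbon that lies between a carbonyl group and a ring nitrogen. Around C7-C5 of molecule A, C2 bears a branched alkyl carbon, C1 bears a hydrogen, C4 bears a fluorine and C6 bears a hydrogen. The hydrogen H3 sits on that hydantoin carbon, and H6 sits on C6.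

`Nc1ncc[c:11](-[c:15]2sc([C@@H]3CCN3)[n:10][c:16]2-[c:12]2[cH:9]ccc(NS(=O)(=O)c3cc(F)ccc3F)[c:14]2F)n1`, molecule B, joins a thiazole ring at C16 to a benzene ring at C12. Next to the axis of molecule B, C14 bears a fluorine, C9 bears a hydrogen, C15 bears an aryl ring and N10 is bare. That aryl ring is an aminopyrimidine, joined through C11-C15. The thiazole also holds an azetidine ring, and the benzene ring holds a sulfonamide group leading to a difluorophenyl ring. The hydrogen H9 sits on C9.

`C[C@H](OC(=O)[NH:22][c:17]1n(C)n[cH:18][c:19]1-[c:24]1[c:20](F)ccc[cH:21]1)c1ccccc1Cl`, molecule C, joins a pyrazole ring at C19 to a benzene ring at C24. Of the four atoms beside the axis of molecule C, C20 bears a fluorine, C21 bears a hydrogen, C17 bears a nitrogen substituent and C18 bears a hydrogen. That nitrogen belongs to a carbamate group, whose oxygen leads to an ethyl carbon bearing a chlorophenyl ring. The nitrogen carries H22, C21 carries H21, and a methyl group sits on the ring nitrogen next to C17.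

How do the barriers rank across the series? Each path runs from before the turn, through the saddle point, to after the turn. The potential was fitted to reproduce ωB97M-V/def2-TZVPD. The geometries come first, beginning with the atoms that meet.

In the flat form of molecule A C2 lines up with C6, and C1 with C4. At the saddle point the twist of one ring against the other of molecule A comes to 7°; it is about 65° before the turn and about 70° after the turn. At the saddle point, where C2 of molecule A meets C6, H3···H6 is down to 1.69 Å.

In the flat form of molecule B C15 lines up with C9, and N10 with C14. The twist about C16-C12 of molecule B reads 1° at the saddle point, against about 65° before the turn and about 55° after the turn. A turn about C11-C15 of molecule B comes with the motion. Where C15 of molecule B passes C9, the nearest approach is C11···H9 at 2.31 Å.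

In the flat form of molecule C C17 lines up with C21, and C18 with C20. Before the turn the twist of one ring against the other of molecule C is about 40°, at the saddle point 10°, after the turn about 45°. At the saddle point, where C17 of molecule C meets C21, H22···H21 is down to 2.19 Å.

The energies follow. Numbers mean electronic energy, gas phase, with barriers from the starting form. The calculation gives a 17.3 kcal/mol barrier for molecule A and a barrier of 9.1 kcal/mol for molecule B. It also gives a 2.4 kcal/mol barrier for molecule C. One starting conformer of each molecule was followed. The end of molecule A lies 1.8 kcal/mol above the start. The barriers rise in the order molecule C, molecule B, molecule A. The end of molecule B lies 1.7 kcal/mol above the start. One saddle point was located for each molecule, and no further one was sought. The step of molecule C ends 1.4 kcal/mol above its start. The molecules differ far from the axis too, and the barriers include those differences.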